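A forecaster working blind had the structures, the list of bonds that change, the level and the medium in front of it; no number of the calculation was open to it. The reaction, with labels on the reacting atoms, is `C(CO[C@]([O-:1])([C@H]1C(SC(c2c(O)cccc2)=N1)(C)C)[NH+:9]1CCCC1)(F)(F)F.c1cc[nH:7][c:2](=[O:5])c1>>[C@H]1([C@@]([OH:1])(OCC(F)(F)F)[N:9]2CCCC2)C(C)(C)SC(c2ccccc2O)=N1.c1ccc[c:2]([n:7]1)[OH:5]`. The change drawn is a proton relay through 2-pyridone that turns a zwitterionic tetrahedral adduct into the neutral one. In the substrate, O1 bears a formal negative charge and N9 a formal positive charge, with H9 on N9. O1 and N9 are attached to the same tetrahedral carbon, which also bears the trifluoroethoxy group. In the pyridone, H7 sits on N7 and O5 is attached to C2. Two bonds form, O1-H7 and H9-O5, and two break, N9-H9 and N7-H7.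

The forecaster reasoned that the adduct would be poorly stabilised in the gas phase. It reasoned that removing the charge separation should be strongly downhill. The transition state should then be early. Proton motion between electronegative atoms should also cost little. The forecaster argued that O1 would be the most basic site and that N7-H7 would be the first bond to yield. H7 should therefore be largely delivered to O1 in the transition structure. The oxygen O5 should then become basic enough to pull H9 from N9. The energy maximum should thus lie mainly along that second transfer. The forecaster concluded that O1-H7 would be nearly formed, only slightly longer than a normal hydroxyl bond. It expected N9-H9 to be clearly stretched, with the proton approaching the midpoint between N9 and O5.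

The source of both geometries and energies is a neural network potential named OrbMol v2. Counting starts at the minimum at the start of the path, with gas-phase electronic energy; in that minimum the molecules lie together as one complex. The height of the barrier is the first question. The computation shows a 5.5 kcal/mol barrier. The blind guess of 3.0 kcal/mol for the barrier proved 2.5 kcal/mol too low. Beside it stands a -0.8 kcal/mol reaction energy between the two end minima, with the products still together as one complex. At this level, and between these two minima, the step is less downhill than the forecaster expected. The barrier starts from one arrangement and conformer of the partners, and a lower one is not ruled out.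

The geometry comes next. GFN2-xTB gave the Wiberg bond orders. The pyridone side shows N7-H7 of length 1.05 Å at the reactant end of the path and N7-H7 at 1.37 Å in the transition state. The same geometry carries a bond order of 0.35 for N7-H7. The bond that forms at O5 appears with an H9-O5 length of 1.55 Å at the saddle and H9-O5 at 1.00 Å in the path's last minimum. Its saddle-point structure has a bond order of 0.16 for H9-O5 in the transition state. The carbon-oxygen bond of the pyridone has a bond order of 1.39 for O5-C2.

Now the new bond on O1, which carries a bond order of 0.52 for O1-H7. Its length appears as O1-H7 at 0.99 Å at the end of the path, against O1-H7 at 1.14 Å at the saddle point. The guess of 1.06 Å for O1-H7 came out 0.08 Å too short.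

The bond at N9 remains, and it carries a bond order of 0.72 for N9-H9. The optimised structures show N9-H9 measuring 1.04 Å at the reactant end of the path and N9-H9 at 1.09 Å in the transition state. The guess of 1.22 Å for N9-H9 turned out 0.13 Å too long. The potential imitates ωB97M-V/def2-TZVPD. A correction fitted to DFT on related steps lowered the energy of the saddle point by three tenths of a kcal/mol. The electronic energies include no zero-point energy, and a hydrogen moves in this step.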